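`CC[C:7]([CH:6]=[CH2:3])=[CH2:2].O=C[C:9](Cl)=[CH2:5]`

At the saddle point the reacting atoms C2, C7, C6, C3, C5 and C9 form a ring of six atoms, in an endo arrangement with the diene s-cis. The diene is `CC[C:7]([CH:6]=[CH2:3])=[CH2:2]`, which carries an ethyl group on C7; its partner is `O=C[C:9](Cl)=[CH2:5]`, in which C9 bears both the chlorine atom and the formyl group. Reading the drawn structures forward, C3-C5 forms and C2-C9 forms, two new bonds in the same step. C3-C6 drops to a single bond, C7-C2 drops to a single bond and C5-C9 drops to a single bond, while C6-C7 rises to a double bond. The product `CC[C:7]1=[CH:6][CH2:3][CH2:5][C@@:9](Cl)(C=O)[CH2:2]1` is a cyclohexene with a quaternary carbon at C9.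

The saddle point and the minima on both sides were optimised at B3LYP-D3(BJ)/def2-SVP; every other level enters as a single point on those geometries. How high does the barrier stand at the several levels? By how much does the barrier shift between them? As to the convention, barriers are counted from the separated molecules; unless something else is named they are given in electronic energy, in the gas phase, at B3LYP-D3(BJ)/def2-SVP.

For the geometry's own level the calculation gives a barrier of 6.7 kcal/mol in electronic energy above the separated molecules at B3LYP-D3(BJ)/def2-SVP in the gas phase. The first single point yields a barrier of 15.7 kcal/mol in electronic energy above the separated molecules at B3LYP/6-31G(d)//B3LYP-D3(BJ)/def2-SVP in the gas phase. With the dispersion-corrected form of that level comes a barrier of 6.1 kcal/mol in electronic energy above the separated molecules at B3LYP-D3(BJ)/6-31G(d)//B3LYP-D3(BJ)/def2-SVP in the gas phase. Next stands a barrier of 10.3 kcal/mol in electronic energy above the separated molecules at B3LYP-D3(BJ)/def2-TZVP//B3LYP-D3(BJ)/def2-SVP in the gas phase. The two remaining levels return a barrier of 10.3 kcal/mol in electronic energy above the separated molecules at M06-2X/6-31G(d)//B3LYP-D3(BJ)/def2-SVP in the gas phase and a barrier of 12.9 kcal/mol in electronic energy above the separated molecules at ωB97X-D/6-311+G(d,p)//B3LYP-D3(BJ)/def2-SVP in the gas phase.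

The reaction energies form a separate matter. The optimisation level has a reaction energy in electronic energy between the separate, relaxed molecules of the two sides at B3LYP-D3(BJ)/def2-SVP in the gas phase that comes to -49.1 kcal/mol. Among the single points one finds a reaction energy in electronic energy between the separate, relaxed molecules of the two sides at B3LYP/6-31G(d)//B3LYP-D3(BJ)/def2-SVP in the gas phase that comes to -40.3 kcal/mol. Then comes a reaction energy in electronic energy between the separate, relaxed molecules of the two sides at B3LYP-D3(BJ)/def2-TZVP//B3LYP-D3(BJ)/def2-SVP in the gas phase that comes to -41.4 kcal/mol.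

The shifts are taken in the same order of levels. Going from B3LYP-D3(BJ)/def2-SVP to B3LYP/6-31G(d)//B3LYP-D3(BJ)/def2-SVP, in electronic energy in the gas phase, raises the barrier, counted from the separated molecules, by 9.0 kcal/mol. Going from B3LYP-D3(BJ)/def2-SVP to B3LYP-D3(BJ)/6-31G(d)//B3LYP-D3(BJ)/def2-SVP, in electronic energy in the gas phase, moves the barrier, counted from the separated molecules, by 0.6 kcal/mol, which counts as about the same. Going from B3LYP-D3(BJ)/def2-SVP to B3LYP-D3(BJ)/def2-TZVP//B3LYP-D3(BJ)/def2-SVP, in electronic energy in the gas phase, raises the barrier, counted from the separated molecules, by 3.6 kcal/mol. Going from B3LYP-D3(BJ)/def2-SVP to M06-2X/6-31G(d)//B3LYP-D3(BJ)/def2-SVP, in electronic energy in the gas phase, raises the barrier, counted from the separated molecules, by 3.6 kcal/mol. Going from B3LYP-D3(BJ)/def2-SVP to ωB97X-D/6-311+G(d,p)//B3LYP-D3(BJ)/def2-SVP, in electronic energy in the gas phase, raises the barrier, counted from the separated molecules, by 6.2 kcal/mol.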